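When this pyrone meets this alkyne, how high is the barrier, and what does the transition state look like?

A good way in is to begin with what a forecaster could see and what it could not. It had the two structures, the bonds that change and the question; it had no number from the calculation, so no energy, no length and no bond order. Here is the step it had in front of it: `O=c1o[cH:1][cH:4][cH:2][c:7]1C(F)(F)F.CN(C)C(=O)[C:9]#[CH:5]>>CN(C)C(=O)[C:9]1=[CH:5][C@H:1]2OC(=O)[C@:7]1(C(F)(F)F)[CH:2]=[CH:4]2`. As drawn, from left to right, this step is a Diels-Alder reaction of a 2-pyrone with an alkyne. Partner A is `O=c1o[cH:1][cH:4][cH:2][c:7]1C(F)(F)F`, which bears C1, C2, C4 and C7, and partner B is `[CH:5]#[C:9]C(=O)N(C)C`, which bears C5 and C9.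

Take the structures slowly. Walk around the ring of partner A from the carbonyl carbon: the ring oxygen, C1, C4, C2, C7, and back to the carbonyl carbon. C7 bears the trifluoromethyl group. In partner B, C9 bears the dimethylamide carbonyl and C5 is the end of the alkyne, with its one hydrogen. Two bonds form, C1-C5 and C7-C9. C4-C1 and C7-C2 drop to single bonds, and C2-C4 rises to a double bond. C9-C5 is drawn triple in partner B and double in the product. The ring oxygen and the carbonyl carbon stay on as a bridge between C1 and C7.

Now follow the forecast. The forecaster reasoned that both partners would be electron-poor, so that neither pairing of frontier orbitals would be strongly favoured. It reasoned that the stiff, linear alkyne would have to bend. The forecaster thought the pyrone would give up ring stabilization as well. From this it expected a barrier above that of an activated alkene adding to a simple diene. The forecaster argued that C1 would carry the larger frontier coefficient and that C5 would be the natural electrophilic site, a pairing that probably mistakes C1 for the diene's nucleophilic end, which in this pyrone is C7. In the forecaster's view, that pairing should lead, so C1-C5 should be the shorter bond at the transition state. It expected C7-C9 to stay longer because two substituted carbons would have to meet there. The forecaster pictured one bond advanced and the other still open. It concluded that the transition state should be central between complex and product.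

Now we can open the calculation. Energies are given in electronic energy at ωB97M-V/def2-TZVP//B3LYP-D3(BJ)/def2-SVP in the gas phase, unless something else is named, and a barrier is counted from the complex of the two partners. Begin with the partners on their own. Partner A brings the HOMO of partner A at -7.3 eV at B3LYP-D3(BJ)/def2-SVP and the LUMO of partner A at -2.5 eV at B3LYP-D3(BJ)/def2-SVP. Partner B brings the HOMO of partner B at -6.8 eV at B3LYP-D3(BJ)/def2-SVP and the LUMO of partner B at -0.9 eV at B3LYP-D3(BJ)/def2-SVP. The gap from the HOMO of partner A to the LUMO of partner B at B3LYP-D3(BJ)/def2-SVP, 6.4 eV, is larger than the gap from the HOMO of partner B to the LUMO of partner A at B3LYP-D3(BJ)/def2-SVP, 4.3 eV. At this level, the gaps favour one pairing of frontier orbitals more strongly than the forecaster expected.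

Next, ask what it costs to bring the two molecules into shape. The bill opens with 20.8 kcal/mol of electronic energy to distort partner A into its transition-state shape at B3LYP-D3(BJ)/def2-SVP in the gas phase. Next comes 13.6 kcal/mol of electronic energy to distort partner B into its transition-state shape at B3LYP-D3(BJ)/def2-SVP in the gas phase. Against these stands an electronic interaction energy of -20.9 kcal/mol between the two distorted partners at the transition state at B3LYP-D3(BJ)/def2-SVP in the gas phase.

Now the climb itself. Counted from the separated molecules, the calculation arrives at a barrier of 13.6 kcal/mol in electronic energy above the separated molecules at B3LYP-D3(BJ)/def2-SVP in the gas phase. From the complex of the two partners it arrives at a barrier of 29.5 kcal/mol in electronic energy above the complex of the two partners at ωB97M-V/def2-TZVP//B3LYP-D3(BJ)/def2-SVP in the gas phase. The blind forecast of 27.0 kcal/mol for the barrier in electronic energy above the complex of the two partners at ωB97M-V/def2-TZVP//B3LYP-D3(BJ)/def2-SVP in the gas phase came out 2.5 kcal/mol too low. The step as a whole has a reaction energy in electronic energy between the minima at the two ends of the path at ωB97M-V/def2-TZVP//B3LYP-D3(BJ)/def2-SVP in the gas phase that comes to -29.8 kcal/mol.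

Let us go back to the saddle point and look at its geometry. The optimised structure has C1-C5 measuring 1.99 Å at the transition state. The forecast of 2.15 Å for C1-C5 came out 0.16 Å too long. The other forming bond shows C7-C9 measuring 2.55 Å. The forecast of 2.45 Å for C7-C9 came out 0.10 Å too short, which counts as a hit. In the product the same two bonds show C1-C5 measuring 1.52 Å at the product end of the path and C7-C9 measuring 1.54 Å.

Lengths give one view, and electrons give another. Bond orders are Wiberg bond orders in the IAO basis, at B3LYP-D3(BJ)/def2-SVP. The saddle point carries C1-C5 with a bond order of 0.46 at the transition state and C7-C9 with a bond order of 0.22. Inside partner A the calculation has C2-C4 with a bond order of 1.45, C7-C2 with a bond order of 1.41 and C4-C1 with a bond order of 1.30. Partner B contributes C9-C5 with a bond order of 2.39.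

Last comes the course of the path. Along the path the bonds change in one stage. Along the path C1-C5 changes before C7-C9. C1-C5 stands at 46% of its change in bond order at the transition state. C7-C9 stands at 23% of its change in bond order. On average the two forming bonds stand at 35% of their change in bond order. The blind forecast that the transition state would be central does not hold: the transition state is early.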